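Which bonds have to be made and broken, atom by atom, in `C[C:4](/[CH:9]=[C:1](/c1ccccc1)[CH:5]=[CH2:7])=[C:8]=O>>C[C:4]1=[CH:9][C:1](c2ccccc2)=[CH:5][CH2:7][C:8]1=O`?

The step drawn here, read from left to right, is a six-electron ring closure of a dienylketene to a cyclohexa-2,4-dienone.

The one bond that forms is C8-C7, between the ketene carbon C8 and the methylene end C7 of the chain. No bond breaks outright: every atom of the reactant is still there in the product, and no group leaves.

What is the reactant? It is an open chain of six carbons, running C8, C4, C9, C1, C5, C7, with an oxygen on C8 at one end and a methylene group at the other. Three carbon-carbon double bonds lie along this chain: C8-C4, C9-C1 and C5-C7. The single bonds C4-C9 and C1-C5 stand between them. C8 is doubly bonded on both sides, to C4 and to the oxygen.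

What becomes of the other bonds of the chain? C8-C4 drops to a single bond, and so do C9-C1 and C5-C7. C4-C9 rises to a double bond, and so does C1-C5. The carbon-oxygen double bond is drawn alike on both sides. No hydrogen moves: C7 carries two in both structures, C9 and C5 one each.

What is the product? It is a ketone built on a six-membered ring. Going round that ring from the carbonyl carbon C8, one meets C4, C9, C1, C5 and C7, and then C8 again. C7 is now a methylene group joined to two carbons, C5 and C8, and C8 now has three neighbours: C4, C7 and the oxygen.

Which groups does this particular step carry at and beside its reacting atoms? At C7, one end of the new bond, stand two hydrogens and the link to C5. At C8, the other end, stand the oxygen and the link to C4. Next to C8, on C4, stands a methyl group. C1, in the middle of the chain, bears a phenyl group, two bonds away from C7 and three bonds away from C8.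

At B3LYP-D3(BJ)/def2-SVP in the gas phase: electronic energies, counted from the minimum at the reactant end of the path; a bond's progress is the share made of its change in Wiberg bond order between the path's two ends.

6.2 kcal/mol up to the saddle point, -33.4 kcal/mol from end to end of the path.

At the saddle point C8-C7 measures 2.23 Å (bond order 0.26).

25%: so far the forming bond has come at the saddle point; over 176 steps of the class, computed alike, the median is 26%, and the middle eight tenths run from 24% to 29%: this step lies at the lower edge of that span, within a point of its end.

Cut in two at their median reaction energy, -29.4 kcal/mol, these steps part so: the more downhill half has its saddle points at a median of 25%, the other half at 28%: in this class the bonds have come less far at the saddle points of the more downhill steps; this step is of the more downhill half.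

Taken class by class, 167 classes computed alike: the classes' saddle points lie at a median of 26% in the third with the most downhill median reaction energies (-107.9 kcal/mol to -35.0 kcal/mol), 39% in the middle third, 51% in the third at the uphill end (-7.8 kcal/mol to +38.4 kcal/mol); this step's class, at -29.4 kcal/mol, belongs to the middle third; for related steps textbooks know this direction, the more downhill the earlier the saddle point, as the Hammond postulate.

A next step of this step's class has 3 points to allow for around the class's median: eight of ten or more of its steps keep within that; less far the more downhill that next step is.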